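Which bonds are made and broken in `C[S@:1](=[O:2])[CH2:3]/[CH:7]=[CH:9]/c1ccco1>>C[S:1][O:2][C@H:9](c1ccco1)[CH:7]=[CH2:3]`, and what stands at the reacting atoms? As drawn, from left to right, this step is a [2,3]-sigmatropic rearrangement of an allylic sulfoxide or selenoxide (the Mislow-Evans type). The C9-O2 bond forms and the C3-S1 bond breaks. C3-C7 rises to a double bond, while C9-C7 drops to a single bond and S1-O2 drops to a single bond. The reactant is a sulfoxide: S1 carries a methyl group, O2 and the methylene carbon C3. From C3 the chain runs to C7, which is joined to C9 by a trans double bond, and C9 bears a furan ring through the ring carbon next to the furan oxygen. The product is a sulfenate ester: S1 keeps its methyl group and is bound to O2, which is bound to C9. C9 bears a hydrogen, the furan ring, O2 and C7, and C7 and C3 make up a terminal vinyl group. The drawn stereocentre lies at S1 in the reactant and at C9 in the product. At the saddle point the reacting atoms S1, O2, C9, C7 and C3 form a ring of five atoms. A barrier is counted from the reactant at its lowest located minimum; nothing was optimised in a solvent model: the gas-phase geometries are kept, and the energy in such a model is computed on them as they are; the level is B3LYP-D3(BJ)/def2-SVP throughout, and the kind of energy is electronic. This step's barrier stands at 12.6 kcal/mol in the gas phase and at 15.6 kcal/mol in a conductor-like polarizable continuum model of acetonitrile: a change of +3.0 kcal/mol. With 157 steps of this class counted, eight of ten shifts lie from +1.9 kcal/mol to +3.4 kcal/mol, around a median of +2.8 kcal/mol; this step belongs to those counted and lies within that span. Turning to a further step of this class, its barrier in the gas phase plus 2.8 kcal/mol stands for the one in the conductor-like model of acetonitrile, in most cases within 0.9 kcal/mol, the farthest that the span runs from its median; the margin tells how well the one medium's barrier can stand in for the other's, nothing on the continuum model's accuracy. Taking this step as the case, 12.6 kcal/mol plus 2.8 kcal/mol is 15.4 kcal/mol; the barrier computed in the conductor-like model of acetonitrile is 15.6 kcal/mol; the gap, 0.2 kcal/mol, lies inside the margin; the barrier in the gas phase, left as it is, lies 3.0 kcal/mol from the value computed in the conductor-like model of acetonitrile.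

How often such an estimate holds was counted on some computed cases of the class; for further cases it may hold less often.

This step's gas-phase barrier is better taken from ωB97M-V/def2-TZVP, which on the same geometries gives 25.8 kcal/mol.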